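The problem as it is set. Given the step `[H]/N=[C:4](\[CH:5]=O)[CH:1](C)[NH:3]C>>C[CH:1]=[C:4]=N.C[NH:3][CH:5]=O`, how high is the barrier, and is the transition state nearer to one side or does it sit between the two? The convention is fixed: energies are given in electronic energy at B3LYP-D3/TZVP in the gas phase, unless something else is named, and a barrier is counted from the reactant as the data set optimised it on its own. The RGD1 data set gives the energies, at B3LYP-D3/TZVP; ours, on the set's geometries, are the bond orders and charges, at B3LYP-D3(BJ)/def2-SVP; the set assigned the saddle point to this reaction with a trained classifier, and it reports no path followed from it at a DFT level.

I read the structures. The reactant is one chain. C4 is the imine carbon. It carries the formyl carbon C5 on one side and C1 on the other. C1 bears a methyl group and the amine nitrogen N3, which has its own methyl group and one hydrogen. On the product side I find two molecules. One holds C1 and C4 in a cumulated system with the imine nitrogen. The other holds N3 bonded to C5, a formamide.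

I list the changes. N3-C5 forms. C4-C5 breaks. C1-N3 breaks. C1-C4 rises to a double bond. The four atoms C1, N3, C5 and C4 close a ring, so the transition state is a ring of four atoms. No hydrogen changes place. I commit to that picture.

Now, what would one expect from the structures alone? The forecaster reasoned that the formyl carbon is a good electrophile for the lone pair of N3. It reasoned that this attack comes early, so the new bond to nitrogen should be fairly short at the transition state. The forecaster pictured the old bond from N3 to C1 as stretched there. The forecaster argued that a four-centred arrangement with two bonds breaking and one forming should carry a penalty, and it expected a barrier of the kind it thought typical for constrained acyl migrations.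

I take the geometry next. The calculation gives 1.54 Å for N3-C5 and 1.74 Å for C4-C5 and 2.24 Å for C1-N3 at the transition state. On the new bond: the forecast of 1.80 Å for N3-C5 came out 0.26 Å too long. On the bond from nitrogen to C1: the forecast of 2.00 Å for C1-N3 came out 0.24 Å too short.

How far has each bond come? I need a definition here: by bond order is meant the Wiberg bond order in the IAO basis, by charge the IAO charge, at B3LYP-D3(BJ)/def2-SVP on the data set's geometries. The calculation gives an N3-C5 bond order of 0.84 at the transition state and a C1-N3 bond order of 0.25. For the carbon-carbon bond that breaks it gives a C4-C5 bond order of 0.61, and for the one that remains a C1-C4 bond order of 1.20. In shares of the change: N3-C5 has made 67% of its change in bond order, and C1-N3 has made 75% of its change in bond order. The third bond: C4-C5 has made 37% of its change in bond order. I set the pairs side by side: at the transition state, C4-C5 is less advanced than N3-C5, and C1-N3 is further along than C4-C5 at the transition state. As a measure of evenness the calculation gives a synchronicity of 0.81 at the transition state.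

Where does the saddle point sit between the two sides? On average, the three forming and breaking bonds have made 60% of their change in bond order on average at the transition state. The calculation's verdict: this is a central transition state.

Now the energies. The calculation gives a barrier in electronic energy at B3LYP-D3/TZVP in the gas phase (above the reactant as the data set optimised it on its own) that comes to 68.4 kcal/mol. On the barrier: the blind forecast of 38.0 kcal/mol for the barrier in electronic energy at B3LYP-D3/TZVP in the gas phase (above the reactant as the data set optimised it on its own) came out 30.4 kcal/mol too low. For the balance of the two sides the calculation gives an 8.0 kcal/mol reaction energy in electronic energy at B3LYP-D3/TZVP in the gas phase (between the molecules of the two sides, each as the data set optimised it on its own). For the way back it gives a 60.5 kcal/mol reverse barrier in electronic energy at B3LYP-D3/TZVP in the gas phase (above the separate products, each as the data set optimised it on its own).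

The answer: a barrier of 68.4 kcal/mol in electronic energy at B3LYP-D3/TZVP in the gas phase (above the reactant as the data set optimised it on its own); a central transition state.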